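Student: How does this bicyclic lactone come apart, and how high is the barrier on the way?

Tutor: Start with the step as drawn: `COC(=O)[C:8]1=[CH:4][C@H:1]2C[C@@](C)(C(F)(F)F)[C@@H:7]1[O:2][C:5]2=O>>COC(=O)[C:8]1=[CH:7][C@](C)(C(F)(F)F)C[CH:1]=[CH:4]1.O=[C:5]=[O:2]`. C8 carries the ester group and is double-bonded to C4, and C4 is joined to C1. C1 carries C5 and stands next to a methylene group. C5 is the carbonyl carbon of the lactone and is bonded to O2, and O2 is bonded to C7. C7 is joined to C8 on one side and on the other to the quaternary carbon with the methyl and trifluoromethyl groups. The methylene group links that same quaternary carbon back to C1.

As drawn, from left to right, this step is a retro-Diels-Alder loss of carbon dioxide from the bicyclic adduct of a 2-pyrone and an alkene.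

Two bonds break, C1-C5 and C7-O2, and that frees C5 and O2 with the carbonyl oxygen as carbon dioxide. In the ring, C1-C4 rises to a double bond, C8-C7 rises to a double bond, and C4-C8 drops to a single bond, while in the departing carbon dioxide C5-O2 rises to a double bond.

Now for what one would expect from these structures. The forecaster pictured both bonds breaking through a single transition state in one stage. The forecaster reasoned that C7-O2 would stretch first because O2 would leave as part of a carboxylate-like fragment and positive charge at C7 would spread into the ring double bond. It expected C1-C5 to follow because charge at C1 would find no comparable help, a premise that is probably mistaken, since C1 is allylic to the same double bond. The forecaster expected a midway transition state because it judged the driving force to be moderate. The forecaster guessed the height of the barrier from what losses of carbon dioxide from lactones of this kind should need.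

Let us walk the path now. Energies are given in electronic energy at B3LYP-D3(BJ)/def2-SVP in the gas phase, unless something else is named, and a barrier is counted from the minimum at the reactant end of the path. In the same way, by bond order is meant the Wiberg bond order in the IAO basis.

Watch C1-C5 and C7-O2 on the climb. At 50% of the stretch of the path in which the bonds change the electronic energy at B3LYP-D3(BJ)/def2-SVP in the gas phase is 33.0 kcal/mol above the minimum at the reactant end of the path, with C1-C5 at 1.80 Å (bond order 0.58), C7-O2 at 2.14 Å (0.31).

Where does the transition state lie? The transition state comes at 51% of the stretch of the path in which the bonds change. The blind forecast that the transition state would be central holds: judged by how far the bond changes have come at the transition state, 55% on average (under 40% early, over 60% late), the transition state is central; the per cent of the stretch says where it lies on the way, which is another measure.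

And do the two bonds change together or one after the other? The blind forecast that C7-O2 would change before C1-C5 along the path holds: along the path C7-O2 changes before C1-C5. C7-O2 reaches half of its change at 39% of the stretch of the path in which the bonds change. Then C1-C5 reaches half of its change at 57% of that stretch. The blind forecast that the path would run in one stage holds: along the path the bonds change in one stage.

How high is the barrier? The calculation gives a barrier in electronic energy above the minimum at the reactant end of the path at ωB97M-V/def2-TZVP//B3LYP-D3(BJ)/def2-SVP in the gas phase that comes to 39.4 kcal/mol. Beside it stands a barrier in electronic energy above the minimum at the reactant end of the path at B3LYP-D3(BJ)/def2-SVP in the gas phase that comes to 33.1 kcal/mol. The blind forecast of 34.0 kcal/mol for the barrier in electronic energy above the minimum at the reactant end of the path at B3LYP-D3(BJ)/def2-SVP in the gas phase came out 0.9 kcal/mol too high, which counts as a hit.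

Past the barrier, look again at C1-C5 and C7-O2. At 96% of the stretch of the path in which the bonds change the electronic energy at B3LYP-D3(BJ)/def2-SVP in the gas phase is 13.9 kcal/mol above the minimum at the reactant end of the path, with C1-C5 at 2.39 Å (bond order 0.08), C7-O2 at 2.42 Å (0.03).

The point at 96% of that stretch is not the path's end: its energy stands 21.7 kcal/mol above the minimum at the product end of the path. The step has a reaction energy in electronic energy between the minima at the two ends of the path at B3LYP-D3(BJ)/def2-SVP in the gas phase that comes to -7.8 kcal/mol.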